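Which bonds have to be made and broken in `c1ccc([CH:3]=[N+:4]=[N-:6])cc1.C[C:8]1=[CH:5]C(=O)OC1=O>>C[C@:8]12C(=O)OC(=O)[C@H:5]1[N:6]=[N:4][C@H:3]2c1ccccc1`? Two have to be made, C3-C8 and N6-C5, and you will find none that breaks outright: C3-N4 and C8-C5 each drops to a single bond.

The step drawn here, read from left to right, is a 1,3-dipolar cycloaddition of a diazo compound to an alkene.

Now take each molecule in turn. The diazo compound is phenyldiazomethane: C3 carries one hydrogen and a phenyl ring and is double-bonded to N4, and N4 is double-bonded to the end nitrogen, N6. As drawn, N4 has the positive formal charge and N6 the negative one. The alkene is a cyclic anhydride, a ring of five atoms: C8, C5, two carbonyl carbons and the ring oxygen between those two.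

What sits at its reacting carbons? C8 bears a methyl group and one carbonyl carbon; C5 bears a hydrogen and the other carbonyl carbon. Which end of the diazo compound goes to which carbon? The drawing tells you: C3 joins the methyl-bearing C8, and N6 joins the hydrogen-bearing C5. At the saddle point, the reacting atoms form a ring of five atoms.

And what is new in the product? A new ring of five atoms, made up of C3, C8, C5, N6 and N4, shares C8-C5 with the anhydride ring. C3 now bears its hydrogen, its phenyl ring, N4 and C8, and C8 carries no hydrogen. As drawn, N6-N4 is a double bond on both sides, and the formal charges are gone.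

Barriers from the separated molecules, in electronic energy, in the gas phase, on geometries optimised at B3LYP-D3(BJ)/def2-SVP.

6.5 kcal/mol at B3LYP-D3(BJ)/def2-SVP, 10.1 kcal/mol at B3LYP-D3(BJ)/def2-TZVP: this step's barrier moves by +3.6 kcal/mol between the two.

The class's own record, 633 steps computed alike: a median move of +2.9 kcal/mol, eight of ten from +2.1 kcal/mol to +4.3 kcal/mol: this step lies inside that span.

Add the class's median to a barrier at B3LYP-D3(BJ)/def2-SVP: in eight of ten or more of these steps the sum lay within 1.4 kcal/mol of the barrier at B3LYP-D3(BJ)/def2-TZVP; on a next step of the class allow for as much.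

Held against this step: the sum, 9.4 kcal/mol, lies 0.7 kcal/mol from the barrier at B3LYP-D3(BJ)/def2-TZVP, 10.1 kcal/mol: inside the allowance.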